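The forecaster saw the structures of both molecules, the bonds that change, the level, the medium and the question asked. It saw no number of the calculation. The reaction in front of it is `C[C:9]([CH:1]=[CH2:6])=[CH2:5].Fc1ccc(C[CH:7]=[O:8])cc1>>C[C:9]1=[CH:1][CH2:6][O:8][C@@H:7](Cc2ccc(F)cc2)[CH2:5]1`.

The step drawn here, read from left to right, is a hetero-Diels-Alder reaction of a diene with a heterodienophile.

Partner A is `[CH2:6]=[CH:1][C:9](=[CH2:5])C`, which bears C1, C5, C6 and C9, and partner B is `[O:8]=[CH:7]Cc1ccc(F)cc1`, which bears C7 and O8.

What does the drawing itself say? In partner A, C5 is doubly bonded to C9, C6 is doubly bonded to C1, and a single bond joins C9 to C1. C9 also bears the methyl group. In partner B, C7 is the carbonyl carbon, doubly bonded to O8, and it bears a methylene group that leads to the fluorophenyl ring. Two bonds form, C5-C7 and C6-O8. C7-O8 drops to a single bond, C5-C9 and C1-C6 drop to single bonds, and C9-C1 rises to a double bond. The product is a six-membered ring of C5, C7, O8, C6, C1 and C9, with the methyl group still on C9 and the fluorophenylmethyl group still on C7.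

How long would the new bonds be at the transition state? The forecaster reasoned that C7 would be the electrophilic end of partner B. It thought that C5, the diene end next to C9, would carry the larger nucleophilic character. It expected the carbon-carbon distance to be clearly shorter than the carbon-oxygen distance.

How high would the barrier be? The forecaster judged partner B a poor partner with no acid to activate the carbonyl. It thought that the fluorophenyl ring would do little behind its methylene. It expected some push from the methyl group on the diene. The forecaster inferred its barrier from these points.

And what would the transition state look like as a whole? The forecaster pictured both forming bonds as still long at that point and the diene as only partly distorted. It concluded that the transition state would be central.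

The calculation takes up these questions one at a time, starting from the saddle point. In the calculation this structure carries a single imaginary frequency of 537i cm-1, and the path has a single stage. The reacting atoms form a ring of six atoms there, on an exo path.

What are the distances across that ring? The optimised structure has C5-C7 at 2.03 Å at the transition state. The forecast of 2.10 Å for C5-C7 is 0.07 Å longer than the calculated value and counts as a hit. For the other new bond the same structure has C6-O8 at 2.10 Å. The forecast of 2.40 Å for C6-O8 is 0.30 Å longer than the calculated value. The finished ring has C5-C7 at 1.53 Å at the product end of the path and C6-O8 at 1.41 Å.

The next question needs a scheme for bonds and charges: the bond orders are of Wiberg's kind, in the IAO basis and the charges are IAO charges, at B3LYP-D3(BJ)/def2-SVP. How far have the bonds come at the saddle point? The two new bonds show C5-C7 with a bond order of 0.48 at the transition state and C6-O8 with a bond order of 0.32. Within the diene unit the same structure has C9-C1 with a bond order of 1.36, C5-C9 with a bond order of 1.39 and C1-C6 with a bond order of 1.52. The carbonyl group has C7-O8 with a bond order of 1.45. C5-C7 has made 48% of its change in bond order, and C6-O8 has made 32% of its change in bond order. On average the two forming bonds stand at 40% of their change in bond order, and the calculation assigns a synchronicity of 0.80 at the transition state. In the motion over the saddle point, of the stretching of the two forming bonds in the imaginary mode, C5-C7 makes up 68%. At the transition state, C6-O8 is less advanced than C5-C7. The blind forecast that the transition state would be central holds: the transition state is central.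

How much charge has crossed between the molecules by then? Partner A has given up 0.23 e of charge at the transition state, and partner B has taken up 0.23 e of charge at the transition state. Along the path the carbonyl carbon runs from 0.28 e on C7 at the reactant end of the path to 0.17 e on C7 at the transition state. Its oxygen runs from -0.38 e on O8 at the reactant end of the path to -0.46 e on O8 at the transition state.

Where do the frontier orbitals lie? The calculation places the HOMO of partner A at -6.4 eV at B3LYP-D3(BJ)/def2-SVP and the LUMO of partner A at -0.8 eV at B3LYP-D3(BJ)/def2-SVP. For the aldehyde it places the HOMO of partner B at -6.7 eV at B3LYP-D3(BJ)/def2-SVP and the LUMO of partner B at -0.9 eV at B3LYP-D3(BJ)/def2-SVP. The gap from the HOMO of partner B to the LUMO of partner A at B3LYP-D3(BJ)/def2-SVP, 6.0 eV, is larger than the gap from the HOMO of partner A to the LUMO of partner B at B3LYP-D3(BJ)/def2-SVP, 5.5 eV.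

What does the climb cost, and how is it made up? Energies need a convention: unless something else is named, an energy here is an electronic energy at ωB97M-V/def2-TZVP on geometries from B3LYP-D3(BJ)/def2-SVP in the gas phase and a barrier is counted from the separated molecules. The 26.7 kcal/mol of electronic energy to distort partner A, the 14.9 kcal/mol of electronic energy to distort partner B and the electronic interaction energy of -23.8 kcal/mol between them add up to the barrier of 17.8 kcal/mol in electronic energy above the separated molecules at B3LYP-D3(BJ)/def2-SVP in the gas phase.

What lies at the far end of the step? The step as drawn has a reaction energy that comes to -29.0 kcal/mol between the separate, relaxed molecules of the two sides, in electronic energy at ωB97M-V/def2-TZVP//B3LYP-D3(BJ)/def2-SVP in the gas phase.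

What do the surroundings do? Continuum models of two media give an answer. At B3LYP-D3(BJ)/def2-SVP, in electronic energy, the SMD (solvation model based on density) continuum model of acetonitrile in place of the gas phase raises the barrier, counted from the separated molecules, by 1.5 kcal/mol. At B3LYP-D3(BJ)/def2-SVP, in electronic energy, the SMD (solvation model based on density) continuum model of toluene in place of the gas phase raises the barrier, counted from the separated molecules, by 1.1 kcal/mol.

Now the height of the barrier, functional by functional. With the saddle point and the minima on both sides kept as optimised at B3LYP-D3(BJ)/def2-SVP, the barrier in electronic energy above the separated molecules in the gas phase comes to 17.8 kcal/mol at B3LYP-D3(BJ)/def2-SVP, 22.3 kcal/mol at B3LYP-D3(BJ)/def2-TZVP, 15.8 kcal/mol at PBE0-D3(BJ)/def2-SVP, 19.3 kcal/mol at PBE0-D3(BJ)/def2-TZVP and 24.2 kcal/mol at ωB97M-V/def2-TZVP. The blind forecast of 28.0 kcal/mol for the barrier in electronic energy above the separated molecules at ωB97M-V/def2-TZVP//B3LYP-D3(BJ)/def2-SVP in the gas phase lies 3.8 kcal/mol over the calculated value.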